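The bonds to be made and broken are read from the labelled atoms of the step as drawn: `CC[C:6]#[N+:5][CH2-:3].CCN(C)[C:8]#[N:9]>>CCN(C)[C:8]1=[N:9][CH2:3][N:5]=[C:6]1CC`. As drawn, from left to right, this step is a 1,3-dipolar cycloaddition of a nitrile ylide to a cyano group. Two bonds form, C6-C8 and C3-N9, and no drawn bond breaks. The left side holds two molecules. The one with formal charges is the nitrile ylide: C3 is a methylene end with two hydrogens and the formal negative charge, N5 has the formal positive charge, and C6 is tied to N5 by a triple bond and has an ethyl group. The other molecule is neutral, and C8 and N9 make up its cyano group. C8 stands on an amine nitrogen with one ethyl and one methyl group, and N9 is a terminal nitrogen with no substituent. The right side is a single neutral molecule with a five-membered ring, made up of C3, N5, C6, C8 and N9 in that order. C6-C8 is a new single bond between two ring carbons, one with the ethyl group and one with the amine nitrogen. C3-N9 is a new single bond from the methylene end to the former terminal nitrogen. C8-N9, triple in the cyano group, is a double bond in the ring. The triple bond of the ylide is also a double bond in the ring. Neither formal charge remains on the right side. The two reaction energies told here are taken between the separate, relaxed molecules of the two sides, as the product side's energy less the reactant side's; everything here is at B3LYP-D3(BJ)/def2-SVP in the gas phase, the geometries and harmonic frequencies too; the class is one in which two molecules become one; free energies are for ideal gases at 298.15 K, each species at 1 atm. A correction of +20.2 kcal/mol leads from this step's reaction energy of -69.0 kcal/mol in electronic energy to -48.8 kcal/mol in free energy. The entropy term alone comes to +16.1 kcal/mol: the product is one molecule where two moved and turned freely, and that motion is now vibration; zero-point energy and thermal enthalpy make up the other +4.1 kcal/mol of the correction. Over all 22,021 computed steps in which two molecules become one, whatever their class, none larger than 28 non-hydrogen atoms, the corrections centre on a median of +18.1 kcal/mol, with four in five between +16.1 kcal/mol and +19.7 kcal/mol; a step of an unknown class can go by this: add 18.1 kcal/mol to its electronic reaction energy, give or take 2.0 kcal/mol. That count is mostly of cycloadditions, though, and a whole class of any kind can lie outside its margin, often at about 15 kcal/mol. For the 39 steps counted in this class alone the correction has a median of +18.8 kcal/mol and spans +18.3 kcal/mol to +19.8 kcal/mol in four cases of five; the step told here stands over that range. The class's rule gives a further step's reaction energy in free energy as its electronic reaction energy plus 18.8 kcal/mol, give or take 1.0 kcal/mol (how far that range reaches from its median); neither margin says how accurate a reaction energy is at this level: each measures the spread of the correction. The coarser rule, worked on this step, gives -50.9 kcal/mol where the calculation has -48.8 kcal/mol: 2.1 kcal/mol apart, outside the coarser rule's margin of 2.0 kcal/mol. By the class's rule the estimate is -69.0 kcal/mol plus 18.8 kcal/mol, or -50.2 kcal/mol: a gap of 1.4 kcal/mol to the computed -48.8 kcal/mol, outside that rule's margin of 1.0 kcal/mol; the nearer estimate is the class's.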